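`C[N:7]([CH:3]=O)[CH:4]=O`

What sits at the reacting atoms as drawn? N7 carries three groups: a methyl group and two formyl groups, whose carbons are C3 and C4. C3 bears its own hydrogen and a doubly bonded oxygen; C4 bears H4 and a doubly bonded oxygen. The two formyl groups are identical as drawn, and only the labels tell them apart. The molecule is an open-chain imide, neutral at every atom.

What does the reaction make of it? The step as drawn is `C[N:7]([CH:3]=O)[CH:4]=O>>C[N:7]=[C:4]=O.O=[CH2:3]`.

The steps of its class are taken from two public data sets and computed anew: those in which the same pattern of bonds between the same elements forms, breaks and changes in order.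

Which bonds change? Two bonds break, one forms, and one more changes its order. Hydrogen H4 passes from one formyl carbon to the other: C4-H4 breaks and C3-H4 forms. N7-C3 breaks, and the carbon C3 parts from nitrogen. N7-C4 rises to a double bond.

Which atoms make up the reacting centre? At the saddle point, the reacting atoms H4, C3, N7 and C4 form a ring of four atoms, and its sides are the four bonds that change: C3-H4, C4-H4, N7-C3 and N7-C4.

What stays as it was? The methyl group on N7 takes part in none of the bond changes, and the carbon-oxygen double bonds at C3 and C4 are drawn double on both sides.

What comes out? Two molecules: methyl isocyanate, `C[N:7]=[C:4]=O`, and formaldehyde, `[CH2:3]=O`. The isocyanate has the new double bond N7-C4, and C4 now bears two double bonds and no hydrogen. Formaldehyde has the new bond C3-H4, and C3 now bears two hydrogens and its oxygen.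

Counted from the minimum at the reactant end of the path: electronic energies, gas phase, geometries from B3LYP-D3(BJ)/def2-SVP throughout.

From M06-2X/def2-TZVP to ωB97M-V/def2-TZVP this step's barrier goes from 77.4 kcal/mol to 76.1 kcal/mol: by -1.3 kcal/mol.

The class's own record, 86 steps computed alike: a median move of -1.1 kcal/mol, eight of ten from -2.0 kcal/mol to -0.3 kcal/mol: this step lies inside that span.

What to allow for on a next step of this class computed alike: 0.9 kcal/mol around the barrier at M06-2X/def2-TZVP with the class's median added, as in eight of ten or more of these steps.

For this step too the sum came within the allowance: 76.3 kcal/mol, 0.2 kcal/mol from its barrier at ωB97M-V/def2-TZVP; without the median added the miss is 1.3 kcal/mol; this step is itself among the 86 steps counted.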